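`COc1ccc([C:5]2=[CH:7][CH2:3]N(C)[CH2:9]2)cc1`

Study notes on this step, so I can find my way back. Bonds to make and break: H3-H9 forms, H3-C3 breaks, C9-H9 breaks. The reactant is `COc1ccc([C:5]2=[CH:7][CH2:3]N(C)[CH2:9]2)cc1`, a five-membered ring holding one nitrogen, which carries a methyl group. C3 and C9 are the two ring carbons bonded to that nitrogen, and each starts with two hydrogens. C5 carries the methoxyphenyl group and shares the ring's double bond with C7, which has one hydrogen. One hydrogen leaves C3, one leaves C9, and the two go off as a hydrogen molecule, leaving the pyrrole `COc1ccc(-[c:5]2[cH:7][cH:3]n(C)[cH:9]2)cc1` beside `[H][H]`. In the drawn product C3-C7 rises to a double bond, C5-C9 rises to a double bond, and C7-C5 drops to a single bond.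

The saddle point and the minima on both sides were optimised at B3LYP-D3(BJ)/def2-SVP in gas phase. Every other level is a single point on those geometries. Open questions for me: how high is this saddle point, how far does that number differ from level to level, and what does the reaction energy come to at each level?

Convention for everything below: unless something else is named, an energy here is an electronic energy at B3LYP-D3(BJ)/def2-SVP in the gas phase, and a barrier is counted from the reactant at its lowest located minimum. The geometry's own level puts the step at a barrier of 46.1 kcal/mol in electronic energy above the reactant at its lowest located minimum at B3LYP-D3(BJ)/def2-SVP in the gas phase. Swapping only the basis set gives a barrier of 48.9 kcal/mol in electronic energy above the reactant at its lowest located minimum at B3LYP-D3(BJ)/6-31G(d)//B3LYP-D3(BJ)/def2-SVP in the gas phase. The next pair of levels, in the same basis-set order, opens with a barrier of 47.7 kcal/mol in electronic energy above the reactant at its lowest located minimum at B3LYP/def2-SVP//B3LYP-D3(BJ)/def2-SVP in the gas phase. Its partner has a barrier of 50.5 kcal/mol in electronic energy above the reactant at its lowest located minimum at B3LYP/6-31G(d)//B3LYP-D3(BJ)/def2-SVP in the gas phase. The last pair opens with a barrier of 50.6 kcal/mol in electronic energy above the reactant at its lowest located minimum at M06-2X/6-31G(d)//B3LYP-D3(BJ)/def2-SVP in the gas phase. Closing the list, the calculation has a barrier of 49.3 kcal/mol in electronic energy above the reactant at its lowest located minimum at M06-2X/def2-TZVP//B3LYP-D3(BJ)/def2-SVP in the gas phase.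

Now the reaction energies, in the same order of levels. The geometry's own level has a reaction energy of 5.6 kcal/mol in electronic energy between the separate, relaxed molecules of the two sides at B3LYP-D3(BJ)/def2-SVP in the gas phase. Its basis-set partner has a reaction energy of 7.7 kcal/mol in electronic energy between the separate, relaxed molecules of the two sides at B3LYP-D3(BJ)/6-31G(d)//B3LYP-D3(BJ)/def2-SVP in the gas phase. The second pair begins with a reaction energy of 3.6 kcal/mol in electronic energy between the separate, relaxed molecules of the two sides at B3LYP/def2-SVP//B3LYP-D3(BJ)/def2-SVP in the gas phase. Beside it stands a reaction energy of 5.8 kcal/mol in electronic energy between the separate, relaxed molecules of the two sides at B3LYP/6-31G(d)//B3LYP-D3(BJ)/def2-SVP in the gas phase. The third pair begins with a reaction energy of 8.5 kcal/mol in electronic energy between the separate, relaxed molecules of the two sides at M06-2X/6-31G(d)//B3LYP-D3(BJ)/def2-SVP in the gas phase. Its partner has a reaction energy of 5.1 kcal/mol in electronic energy between the separate, relaxed molecules of the two sides at M06-2X/def2-TZVP//B3LYP-D3(BJ)/def2-SVP in the gas phase.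

Back to the barriers, this time written as shifts, level by level in the same order. For the basis-set swap, set against B3LYP-D3(BJ)/def2-SVP, B3LYP-D3(BJ)/6-31G(d)//B3LYP-D3(BJ)/def2-SVP raises the barrier, counted from the reactant at its lowest located minimum, by 2.8 kcal/mol, both in electronic energy in the gas phase. On to the second pair: set against B3LYP-D3(BJ)/def2-SVP, B3LYP/def2-SVP//B3LYP-D3(BJ)/def2-SVP raises the barrier, counted from the reactant at its lowest located minimum, by 1.5 kcal/mol, both in electronic energy in the gas phase. For its partner, set against B3LYP-D3(BJ)/def2-SVP, B3LYP/6-31G(d)//B3LYP-D3(BJ)/def2-SVP raises the barrier, counted from the reactant at its lowest located minimum, by 4.3 kcal/mol, both in electronic energy in the gas phase. On to the third pair: set against B3LYP-D3(BJ)/def2-SVP, M06-2X/6-31G(d)//B3LYP-D3(BJ)/def2-SVP raises the barrier, counted from the reactant at its lowest located minimum, by 4.4 kcal/mol, both in electronic energy in the gas phase. For the end of the list, set against B3LYP-D3(BJ)/def2-SVP, M06-2X/def2-TZVP//B3LYP-D3(BJ)/def2-SVP raises the barrier, counted from the reactant at its lowest located minimum, by 3.1 kcal/mol, both in electronic energy in the gas phase.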